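`C[N+:7](=[CH2:3])[C-:8](C(F)(F)F)[C:2](C1OCCO1)=[O:6]`

The one bond we have to make is C3-O6, and the drawing asks us to break none outright: `C[N+:7](=[CH2:3])[C-:8](C(F)(F)F)[C:2](C1OCCO1)=[O:6]>>C[N:7]1[CH2:3][O:6][C:2](C2OCCO2)=[C:8]1C(F)(F)F`. As drawn, from left to right, this step is a ring closure of an acyl azomethine ylide to a 4-oxazoline.

Let us read the left side with care, taking it atom by atom. N7 carries the positive formal charge. It holds a methyl group, a double bond to the methylene carbon C3, and a single bond to C8. C8 carries the negative formal charge and bears the trifluoromethyl group. C8 is also joined to C2, and C2 holds the oxygen O6 by a double bond and bears a dioxolane ring. So the chain on the board runs O6, C2, C8, N7, C3, and its two ends are the atoms of the new bond.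

Other bonds change in the drawing as well. N7-C3 drops to a single bond. C2-O6 drops to a single bond. C8-C2 rises to a double bond. The right side has a new ring of five atoms and carries no formal charge at all.

Now we walk the path from the left side to the right, taking our time, with C3 and O6 in view. The setting, unless another is named: electronic energy, B3LYP-D3(BJ)/def2-SVP, the gas phase, with a barrier measured from the minimum at the reactant end of the path. The bond orders are of Wiberg's kind, in the IAO basis. The path has a single stage.

We look at the pair C3 and O6 on the climb: at 24% of the stretch of the path in which the bonds change, the electronic energy at B3LYP-D3(BJ)/def2-SVP in the gas phase is 3.1 kcal/mol above the minimum at the reactant end of the path, with C3-O6 at 2.27 Å (bond order 0.22).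

Where does the transition state lie? The transition state lies at 47% of the stretch of the path in which the bonds change.

How high does it stand? The calculation gives a 3.9 kcal/mol barrier at B3LYP-D3(BJ)/def2-SVP in the gas phase, in electronic energy, above the minimum at the reactant end of the path. Beside it stands a 1.7 kcal/mol barrier at ωB97M-V/def2-TZVP//B3LYP-D3(BJ)/def2-SVP in the gas phase, in electronic energy, above the minimum at the reactant end of the path.

How far has the forming bond C3-O6 come at the transition state? Early or late is judged here by the bond order: the forming bond has come 32% of its way at the transition state (early under 40%, late over 60%), which makes it early; the place on the way, in per cent of the stretch, is a second measure.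

And at what place on the stretch does C3-O6 reach the middle of its change? C3-O6 reaches half of its change at 63% of the stretch of the path in which the bonds change.

We return to C3 and O6 at the next point of the path: at 51% of the stretch of the path in which the bonds change, the electronic energy at B3LYP-D3(BJ)/def2-SVP in the gas phase is 3.9 kcal/mol above the minimum at the reactant end of the path, with C3-O6 at 2.01 Å (bond order 0.39). From the point at 51% of that stretch the energy has 13.4 kcal/mol yet to fall to the minimum at the product end of the path. For the step as drawn we have a reaction energy of -9.5 kcal/mol at B3LYP-D3(BJ)/def2-SVP in the gas phase, in electronic energy, between the minima at the two ends of the path.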